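What sits on the atoms that react? In `COC(=O)C[C:4]1=[CH:2][CH:10]=[CH:7][CH2:1][S:6](=O)(=O)[CH2:9]1>>COC(=O)C[C:4](/[CH:2]=[CH:10]\[CH:7]=[CH2:1])=[CH2:9].O=[S:6]=O` the sulfur S6 carries two oxygens and stands between two methylene carbons, C1 and C9. The ring on the left holds seven atoms. C4, the ring neighbour of C9, bears a side chain: one methylene group, then the ester group. C1 and C9 carry only hydrogens besides their ring bonds.

What has to change? C1-S6 and C9-S6 break, and sulfur dioxide leaves. Along the carbon chain, C4-C9, C10-C2 and C1-C7 each rises to a double bond, while C2-C4 and C7-C10 each drops to a single bond. The step drawn here, read from left to right, is a cheletropic loss of sulfur dioxide from a 2,7-dihydrothiepine 1,1-dioxide to a hexa-1,3,5-triene whose middle double bond is cis along the chain.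

What could be judged from the drawing alone? The forecaster reasoned that the ester group would do little to the breaking bonds. It mistakenly assumed that both bonds ran to unactivated methylene carbons, when C1 and C9 are in fact allylic. It reasoned that sulfur dioxide would be a good departing fragment. The forecaster argued that the flexible ring would reach the saddle point without much distortion. The forecaster judged that these points would keep the barrier in check. For the overall energy, one would expect two carbon-sulfur bonds to be traded for a third conjugated double bond and a stable small molecule. It expected the balance to lie on the uphill side, with two sigma bonds fewer.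

How high is the climb, and counted from where? Barriers are counted from the reactant at its lowest located minimum; unless something else is named they are given in electronic energy, in the gas phase, at ωB97M-V/def2-TZVP//B3LYP-D3(BJ)/def2-SVP. The calculation arrives at a barrier of 37.0 kcal/mol in electronic energy above the reactant at its lowest located minimum at ωB97M-V/def2-TZVP//B3LYP-D3(BJ)/def2-SVP in the gas phase. The blind forecast of 28.0 kcal/mol for the barrier in electronic energy above the reactant at its lowest located minimum at ωB97M-V/def2-TZVP//B3LYP-D3(BJ)/def2-SVP in the gas phase was 9.0 kcal/mol too low.

How much of that figure belongs to the method? Keeping the structures of the saddle point and of the minima on both sides as B3LYP-D3(BJ)/def2-SVP gave them, the barrier in electronic energy above the reactant at its lowest located minimum in the gas phase is 20.3 kcal/mol at B3LYP-D3(BJ)/def2-SVP, 22.4 kcal/mol at B3LYP-D3(BJ)/6-31G(d), 34.0 kcal/mol at PBE0-D3(BJ)/def2-TZVP and 37.0 kcal/mol at ωB97M-V/def2-TZVP. What does a change of method amount to, set against the level of the geometry? Set against B3LYP-D3(BJ)/def2-SVP, B3LYP-D3(BJ)/6-31G(d)//B3LYP-D3(BJ)/def2-SVP raises the barrier, counted from the reactant at its lowest located minimum, by 2.1 kcal/mol, both in electronic energy in the gas phase. A second comparison stands beside it. Set against B3LYP-D3(BJ)/def2-SVP, PBE0-D3(BJ)/def2-TZVP//B3LYP-D3(BJ)/def2-SVP raises the barrier, counted from the reactant at its lowest located minimum, by 13.7 kcal/mol, both in electronic energy in the gas phase.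

Does a surrounding continuum move the barrier? One solvent comes first, with two models. Going from the gas phase to a conductor-like polarizable continuum model of acetonitrile at B3LYP-D3(BJ)/def2-SVP, in electronic energy, moves the barrier, counted from the reactant at its lowest located minimum, by 0.8 kcal/mol, which counts as about the same. Going from the gas phase to the SMD (solvation model based on density) continuum model of acetonitrile at B3LYP-D3(BJ)/def2-SVP, in electronic energy, moves the barrier, counted from the reactant at its lowest located minimum, by 0.9 kcal/mol, which counts as about the same. A second solvent follows, again with two models. Going from the gas phase to a conductor-like polarizable continuum model of toluene at B3LYP-D3(BJ)/def2-SVP, in electronic energy, moves the barrier, counted from the reactant at its lowest located minimum, by 0.5 kcal/mol, which counts as about the same. Going from the gas phase to the SMD (solvation model based on density) continuum model of toluene at B3LYP-D3(BJ)/def2-SVP, in electronic energy, moves the barrier, counted from the reactant at its lowest located minimum, by 0.5 kcal/mol, which counts as about the same.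

Where does the step lead? The path ends on a reaction energy in electronic energy between the minima at the two ends of the path at ωB97M-V/def2-TZVP//B3LYP-D3(BJ)/def2-SVP in the gas phase that comes to 21.5 kcal/mol. The calculation also has a reaction energy in electronic energy between the minima at the two ends of the path at B3LYP-D3(BJ)/def2-SVP in the gas phase that comes to 13.3 kcal/mol. The step shows a reaction energy in electronic energy between the separate, relaxed molecules of the two sides at ωB97M-V/def2-TZVP//B3LYP-D3(BJ)/def2-SVP in the gas phase that comes to 25.0 kcal/mol. On the energy of the whole step, the blind forecast of 8.0 kcal/mol for the reaction energy in electronic energy between the separate, relaxed molecules of the two sides at ωB97M-V/def2-TZVP//B3LYP-D3(BJ)/def2-SVP in the gas phase was 17.0 kcal/mol too low.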